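`C/[CH:3]=[CH:6]\[CH:9]=[O:4].CO[C:2](C)=[CH2:5]`

The bonds to make are C3-C5 and O4-C2, in the reaction `C/[CH:3]=[CH:6]\[CH:9]=[O:4].CO[C:2](C)=[CH2:5]>>CO[C@:2]1(C)[O:4][CH:9]=[CH:6][C@H:3](C)[CH2:5]1`. Two bonds form and none breaks as drawn. C3-C6 drops to a single bond, C9-O4 drops to a single bond, C5-C2 drops to a single bond, and C6-C9 rises to a double bond.

Take the partners atom by atom. In `C/[CH:3]=[CH:6]\[CH:9]=[O:4]` a chain runs from the methyl group on C3 across C6 to C9, and C9 carries O4 as a carbonyl oxygen. In `CO[C:2](C)=[CH2:5]` C2 bears a methoxy group and a methyl group, and C5 is a methylene end. C5 joins C3 and O4 joins C2, so a ring closes. The drawn molecule `CO[C@:2]1(C)[O:4][CH:9]=[CH:6][C@H:3](C)[CH2:5]1` has six ring atoms: O4, C9, C6, C3, C5 and C2. There C3 keeps its methyl group and now carries C5, while C2 carries O4, C5, the methoxy group and the methyl group. The drawing marks C2 and C3 as stereocentres.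

As drawn, from left to right, this step is a hetero-Diels-Alder reaction of a heterodiene with an alkene.

The calculation follows the endo transition state, in which the reacting atoms form a ring of six atoms. Endo and exo go by the alkene's methyl group here, and not by its ether group. Unless something else is named, barriers are counted from the complex of the two partners and given in electronic energy, in the gas phase, at B3LYP-D3(BJ)/def2-SVP. The bond orders are of Wiberg's kind, in the IAO basis.

Where does the transition state lie, along the stretch in which C3-C5 and O4-C2 change? The transition state is reached at 27% of the stretch of the path in which the bonds change. The atoms to look at there are C3 and C5 on one side, O4 and C2 on the other: at 27% of the stretch of the path in which the bonds change, the electronic energy at B3LYP-D3(BJ)/def2-SVP in the gas phase is 18.0 kcal/mol above the complex of the two partners, with C3-C5 at 1.92 Å (bond order 0.55), O4-C2 at 2.95 Å (0.07).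

How high is the climb to that saddle point? In the calculation the climb comes out as a barrier of 18.0 kcal/mol in electronic energy above the complex of the two partners at B3LYP-D3(BJ)/def2-SVP in the gas phase. Beside it stands a barrier of 21.9 kcal/mol in electronic energy above the complex of the two partners at ωB97M-V/def2-TZVP//B3LYP-D3(BJ)/def2-SVP in the gas phase.

How far have the two forming bonds come at the transition state? The two forming bonds have made 32% of their change in bond order at the transition state, on average: by that measure (under 40% early, over 60% late) it is early; where it lies on the way, in per cent of the stretch, is another measure.

Which of the two has come further there? C3-C5 is further along than O4-C2 at the transition state.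

Do C3-C5 and O4-C2 change together or one after the other? Along the path O4-C2 lags behind C3-C5. C3-C5 has made half of its change by 25% of the stretch of the path in which the bonds change, and O4-C2 has made half of its change by 76% of that stretch. The path has a single stage.

The bond to look at now is O4-C2, which closes the ring: at 98% of the stretch of the path in which the bonds change, the electronic energy at B3LYP-D3(BJ)/def2-SVP in the gas phase is 14.9 kcal/mol below the complex of the two partners, with C3-C5 at 1.54 Å (bond order 0.98), O4-C2 at 1.57 Å (0.79). At 98% of that stretch the path is not yet at its end: the energy there lies 13.1 kcal/mol above the minimum at the product end of the path. The calculation gives a reaction energy of -28.0 kcal/mol in electronic energy between the minima at the two ends of the path at B3LYP-D3(BJ)/def2-SVP in the gas phase.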